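The ring in which the bonds change holds six atoms, and the reaction `Cl[C:6]([CH:4]=[CH2:8])=[CH2:1].N#C[C:3](C#N)=[CH2:9]>>N#C[C:3]1(C#N)[CH2:8][CH:4]=[C:6](Cl)[CH2:1][CH2:9]1` shows them: C1, C6, C4 and C8 come from the chlorinated partner, C3 and C9 from the partner with the two cyano groups. Around this ring, C8-C3 and C1-C9 form. C8-C4, C6-C1 and C3-C9 each drop to a single bond, and C4-C6 rises to a double bond. The chlorine stays on C6, and both cyano groups stay on C3. As drawn, from left to right, this step is a Diels-Alder reaction. How high is the barrier of this step, and what becomes of that number when the kind of energy or the level of theory changes?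

The setting, unless another is named: electronic energy, ωB97M-V/def2-TZVP//B3LYP-D3(BJ)/def2-SVP, the gas phase, with a barrier measured from the separated molecules. In this setting the calculation finds a 13.8 kcal/mol barrier in electronic energy above the separated molecules at ωB97M-V/def2-TZVP//B3LYP-D3(BJ)/def2-SVP in the gas phase.

Zero-point energy is the vibrational energy that a molecule retains even at absolute zero. Including it gives a 15.3 kcal/mol barrier in electronic energy with zero-point energy above the separated molecules at ωB97M-V/def2-TZVP//B3LYP-D3(BJ)/def2-SVP in the gas phase. Enthalpy is the next kind of energy, and it comes out as a 14.8 kcal/mol barrier in enthalpy above the separated molecules at ωB97M-V/def2-TZVP//B3LYP-D3(BJ)/def2-SVP in the gas phase. With harmonic vibrations, free energy leads to a 27.4 kcal/mol barrier in free energy (harmonic, 1 atm) above the separated molecules at ωB97M-V/def2-TZVP//B3LYP-D3(BJ)/def2-SVP in the gas phase. Treating the low modes after Grimme leads to a 28.2 kcal/mol barrier in free energy (low modes after Grimme, 1 atm) above the separated molecules at ωB97M-V/def2-TZVP//B3LYP-D3(BJ)/def2-SVP in the gas phase. The standard state is the remaining choice in this series. The harmonic treatment then gives a 25.6 kcal/mol barrier in free energy (harmonic, 1 M) above the separated molecules at ωB97M-V/def2-TZVP//B3LYP-D3(BJ)/def2-SVP in the gas phase. The low modes after Grimme give a 26.3 kcal/mol barrier in free energy (low modes after Grimme, 1 M) above the separated molecules at ωB97M-V/def2-TZVP//B3LYP-D3(BJ)/def2-SVP in the gas phase. The climb from one kind of energy to another can also be counted on the level of the geometries. There, going from electronic energy to electronic energy with zero-point energy at B3LYP-D3(BJ)/def2-SVP in the gas phase raises the barrier, counted from the separated molecules, by 1.5 kcal/mol. On that same level, going from electronic energy to free energy (harmonic, 1 atm) at B3LYP-D3(BJ)/def2-SVP in the gas phase raises the barrier, counted from the separated molecules, by 13.6 kcal/mol.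

What does a change of level do while the structures stay fixed? In the calculation, on the geometries optimised at B3LYP-D3(BJ)/def2-SVP, the saddle point's and those of the minima on both sides, the barrier in electronic energy above the separated molecules in the gas phase comes to 6.5 kcal/mol at B3LYP-D3(BJ)/def2-SVP, 10.3 kcal/mol at ωB97X-D/def2-SVP, 12.7 kcal/mol at ωB97X-D/def2-TZVP and 13.8 kcal/mol at ωB97M-V/def2-TZVP. Counted against the geometry's own level, going from B3LYP-D3(BJ)/def2-SVP to ωB97X-D/def2-SVP//B3LYP-D3(BJ)/def2-SVP, in electronic energy in the gas phase, raises the barrier, counted from the separated molecules, by 3.8 kcal/mol. With the triple-zeta basis of the same functional, going from B3LYP-D3(BJ)/def2-SVP to ωB97X-D/def2-TZVP//B3LYP-D3(BJ)/def2-SVP, in electronic energy in the gas phase, raises the barrier, counted from the separated molecules, by 6.2 kcal/mol.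

Where does the step lead once the ring has closed? The path has a reaction energy that comes to -34.2 kcal/mol in electronic energy between the minima at the two ends of the path at B3LYP-D3(BJ)/def2-SVP in the gas phase. It also has a reaction energy that comes to -38.8 kcal/mol in electronic energy between the minima at the two ends of the path at ωB97M-V/def2-TZVP//B3LYP-D3(BJ)/def2-SVP in the gas phase.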